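`CC[n:4]1[n:9][c:1](-c2cccc(Cl)c2)[o:6][c:2]1=O`

Which bonds have to be made and broken? Look at C1-O6 and N4-C2 in this reaction: `CC[n:4]1[n:9][c:1](-c2cccc(Cl)c2)[o:6][c:2]1=O>>CC[N-:4][N+:9]#[C:1]c1cccc(Cl)c1.O=[C:2]=[O:6]`. The step drawn here, read from left to right, is a loss of carbon dioxide from a 1,3,4-oxadiazol-2(3H)-one to a nitrile imine.

What do you have on the left? One molecule, `CC[n:4]1[n:9][c:1](-c2cccc(Cl)c2)[o:6][c:2]1=O`, built on a five-membered ring that runs N4, N9, C1, O6, C2 and closes on N4. N4 carries the ethyl group and has a single bond to N9. N9 is drawn with a double bond to C1. C1 carries the aryl group, a phenyl ring with chlorine meta to the point of attachment, and has a single bond to O6. C2 is a carbonyl carbon: it bears its own doubly bonded oxygen and has single bonds to O6 and N4.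

What happens to the two bonds you looked at? Both of them break in the same step, and no bond forms between atoms that were apart. The ring opens, and one molecule becomes two. What is new on the right? In `O=[C:2]=[O:6]`, C2-O6 rises to a double bond, and C2 now bears two doubly bonded oxygens. In `CC[N-:4][N+:9]#[C:1]c1cccc(Cl)c1`, C1-N9 is drawn as a triple bond, N9 bears a formal positive charge, and N4 bears a formal negative charge.

One level throughout, B3LYP-D3(BJ)/def2-SVP, gas phase, geometries and harmonic frequencies included; in this class one molecule passes through the saddle point; each barrier is taken from the reactant at its lowest located minimum. The zero-point energy is the vibrational energy left at absolute zero; the saddle point's share less the starting point's is added to the electronic barrier. A correction of -3.0 kcal/mol leads from this step's barrier of 55.1 kcal/mol in electronic energy to 52.1 kcal/mol with zero-point energy. The class is counted over 92 steps: their median correction is -3.3 kcal/mol, and four in five of them fall between -3.6 kcal/mol and -3.0 kcal/mol; the step told here lies at the upper end of that range. An estimate for a further step of the class: its electronic barrier with 3.3 kcal/mol taken off, give or take 0.3 kcal/mol; at least four counted steps in five bear that out. The rule's answer for this step is 51.8 kcal/mol, the calculated barrier 52.1 kcal/mol; they part by 0.3 kcal/mol: inside the margin.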